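`[CH2:9]=[N+:2]=[N-:4].Clc1ccccc1C[C:1]#[CH:7]`

The ring to watch has five atoms, C9, N2, N4, C1 and C7, and it is assembled from two molecules: `[CH2:9]=[N+:2]=[N-:4].Clc1ccccc1C[C:1]#[CH:7]>>Clc1ccccc1C[C:1]1=[CH:7][CH2:9][N:2]=[N:4]1`. On the left stands diazomethane. C9 is its carbon and carries two hydrogens, N2 is the middle nitrogen with the formal plus charge, and N4 is the end nitrogen with the formal minus charge. On the right stands a terminal alkyne. C7 is the end carbon of the triple bond and carries one hydrogen. C1 is the inner carbon of the triple bond and carries a methylene group, which links it to a benzene ring. That benzene ring has a chlorine on the carbon next to the one holding the methylene. At one end of the five-atom ring, C9-C7 forms; at the other, N4-C1 forms. C9-N2 drops to a single bond, and C7-C1 drops to a double bond. No bond breaks outright in the drawing. New in the product is a neutral ring of five atoms, in which C9 is a saturated ring carbon and the two nitrogens carry no formal charge.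

This reaction's class has a card (a summary in numbers, counted over reactions of one class), which rests on 31 reactions of our own computing; each is, as drawn, a 1,3-dipolar cycloaddition of a diazo compound to an alkyne; these reactions all pair a diazo compound with a terminal alkyne; the card takes, of each reaction, the path that bonds the substituted carbon of the alkyne to the nitrogen end of the dipole. The setting: electronic energy, ωB97M-V/def2-TZVP//B3LYP-D3(BJ)/def2-SVP, the gas phase; a barrier is measured from the separated molecules. Half of the card's barriers lie under 15.5 kcal/mol, half over it; the middle eight tenths reach from 10.4 kcal/mol to 18.7 kcal/mol. With each member left out in turn, the median of the others misses its barrier by 2.5 kcal/mol on the mean and comes within two kcal/mol for 55% of them. Without this reaction in the count the card's median, its estimate, is 15.4 kcal/mol. The calculation on this reaction itself puts the barrier at 17.2 kcal/mol. The range of eight in ten of the card's barriers has this one inside it. The estimate is 1.8 kcal/mol too low; this miss is smaller than the card's mean error, 2.5 kcal/mol. At the saddle point, eight of ten of the card's reactions show C9-C7 at 2.17 Å to 2.25 Å; estimate 2.22 Å, calculation 2.24 Å; eight of ten of the card's reactions show N4-C1 at 2.26 Å to 2.41 Å; estimate 2.34 Å, calculation 2.38 Å.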